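The forecaster thought first of two double bonds closing onto each other. The drawn structures show what must happen. The reactants are `[O:7]=[CH:9]O` and `N=[C:5]=[O:4]`, and the product `N=[C:5]1[O:4][CH:9](O)[O:7]1` holds a ring of four atoms, two carbons and two oxygens in alternation. Two new bonds are needed: C9-O4 forms and O7-C5 forms. The double bond C9-O7 drops to a single bond. C5-O4 drops to a single bond as well. For the naming used below, partner A is `[O:7]=[CH:9]O`, which bears O7 and C9, and partner B is `N=[C:5]=[O:4]`, which bears O4 and C5.

The forecaster reasoned that the two bond formations could use different orbitals of the cumulene, so that the closure should be feasible. It reasoned that the small ring gives up both pi bonds for scant return, so that the step should cost energy and the climb should be a demanding one. The forecaster argued that a product lying above the separated molecules should place the transition state late, with the ring expected to be close to finished.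

On the geometry, the forecaster reasoned that C5 should be the electrophilic centre of the cumulene. It reasoned that the hydroxyl group should lend O7 some added nucleophilic character, so that O7-C5 should be the tighter contact at the saddle point. The forecaster judged O4 a weak nucleophile and thought the hydroxyl group would blunt the electrophilic character of C9, so that C9-O4 was expected to remain stretched.

The geometry comes before any energy. The calculation locates a saddle point in which the reacting atoms form a ring of four atoms, and it shows lengths of 1.88 Å for C9-O4 and 1.69 Å for O7-C5 at the transition state. The product end of the path gives the yardstick for these values: there the calculation finds C9-O4 at 1.44 Å at the product end of the path and O7-C5 at 1.38 Å. The vibration that carries the system over the saddle point appears as a single imaginary frequency of 744i cm-1. As for the course of the path, along the path the bonds change in one stage.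

Lengths say where the atoms are; how much bonding has developed needs another quantity. Here by bond order is meant the Wiberg bond order in the IAO basis, by charge the IAO charge, at B3LYP-D3(BJ)/def2-SVP. In these terms, the bond order of O7-C5 at the transition state, 0.50, is larger than that of C9-O4, 0.36. Set against the product values, C9-O4 has covered 40% of the way to its product bond order at the transition state, and O7-C5 has covered 50% of the way to its product bond order. For the pair, on average the two forming bonds stand at 45% of their change in bond order. The two former double bonds can be followed in the same way: the calculation gives a bond order of 1.22 for C9-O7 and a bond order of 1.38 for C5-O4. On the flow of charge between the molecules, partner A has given up 0.13 e of charge at the transition state.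

The height of the saddle point is the remaining question, and a convention is required for it: what follows is electronic energy at ωB97M-V/def2-TZVP on geometries from B3LYP-D3(BJ)/def2-SVP in the gas phase wherever nothing else is named, with each barrier counted from the separated molecules. The calculation gives a barrier of 42.4 kcal/mol in electronic energy above the separated molecules at ωB97M-V/def2-TZVP//B3LYP-D3(BJ)/def2-SVP in the gas phase. A decomposition at the level of the geometries shows where the cost arises: the 13.5 kcal/mol of electronic energy to distort partner A, the 22.4 kcal/mol of electronic energy to distort partner B and the electronic interaction energy of 6.0 kcal/mol between them add up to the barrier of 41.9 kcal/mol in electronic energy above the separated molecules at B3LYP-D3(BJ)/def2-SVP in the gas phase. Between the two molecules, the electronic distortion energy of partner A at B3LYP-D3(BJ)/def2-SVP in the gas phase, 13.5 kcal/mol, is smaller than that of partner B, 22.4 kcal/mol.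

The verdicts can now be taken item by item, beginning with the two distances. For the bond from the cumulene oxygen to the acid carbon, the blind forecast of 2.00 Å for C9-O4 at the transition state came out 0.12 Å too long, which counts as a hit. For the bond from the carbonyl oxygen to the cumulene carbon, the forecast of 1.65 Å for O7-C5 came out 0.04 Å too short, which counts as a hit. On the energy, the blind forecast of 40.0 kcal/mol for the barrier in electronic energy above the separated molecules at ωB97M-V/def2-TZVP//B3LYP-D3(BJ)/def2-SVP in the gas phase came out 2.4 kcal/mol too low. On the position along the path, the blind forecast that the transition state would be late does not hold: the transition state is central.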